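Which bonds have to be made and broken, named by their atom labels, in `CC(=O)[C:7](C)=[N+:4]=[N-:3].N#CC[N:8]=[CH2:5]>>CC(=O)[C@@:7]1(C)[N:4]=[N:3][N:8](CC#N)[CH2:5]1`? As drawn, from left to right, this step is a 1,3-dipolar cycloaddition of a diazo compound to an imine. Two bonds form: C7-C5 and N3-N8. C7-N4 drops to a single bond, and C5-N8 drops to a single bond. None of the drawn bonds breaks outright. The diazo compound `CC(=O)[C:7](C)=[N+:4]=[N-:3]` carries its diazo group on C7, a carbon that also bears a methyl group and an acetyl group. Within the diazo group, C7 is doubly bonded to N4, which has a formal positive charge and is doubly bonded to the terminal N3, which has a formal negative charge. The imine `[CH2:5]=[N:8]CC#N` has a methylene end, C5, doubly bonded to N8, and N8 carries a cyanomethyl group. The product `CC(=O)[C@:7]1(C)[CH2:5][N:8](CC#N)[N:3]=[N:4]1` is a neutral five-membered ring of C7, N4, N3, N8 and C5, with three nitrogens in a row and a double bond between N4 and N3. C7 holds four different substituents in the product, the methyl group, the acetyl group, N4 and C5, and is drawn as one enantiomer. Each reaction energy is taken between the separate, relaxed molecules of the two sides; the comparison is of electronic energies in the gas phase; the geometries come from B3LYP-D3(BJ)/def2-SVP and stay the same at both levels. At B3LYP-D3(BJ)/def2-SVP this step's reaction energy is -21.1 kcal/mol; at ωB97M-V/def2-TZVP it is -24.3 kcal/mol; that is a shift of -3.2 kcal/mol. In this class, with 68 steps counted, the median shift is -2.1 kcal/mol, with eight of ten between -3.3 kcal/mol and -1.1 kcal/mol; among those counted, this step lies inside that span. With a further step of this class in hand, its reaction energy at B3LYP-D3(BJ)/def2-SVP less 2.1 kcal/mol stands for the one at ωB97M-V/def2-TZVP; the margin is 1.2 kcal/mol (how far the span above reaches from its median); such a margin covers the move from one level to the other and says nothing of the error left at the second. Applied to this step, the rule turns -21.1 kcal/mol into -23.2 kcal/mol (less 2.1 kcal/mol), against -24.3 kcal/mol at ωB97M-V/def2-TZVP; 1.1 kcal/mol apart, inside the margin.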